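`CO/[CH:6]=[CH:9]/[CH:7]=[CH2:1].C/[N:8]=[CH:5]/C1CC1`

Notes to self on what one barrier can mean. Start with the groups on the reacting atoms. In the four-carbon partner, C6 carries a methoxy group and C1 is a methylene end, with C9 and C7 between them. In the other partner, C5 carries a cyclopropyl group and N8 carries a methyl group, and these two atoms share the double bond.

The step as drawn: `CO/[CH:6]=[CH:9]/[CH:7]=[CH2:1].C/[N:8]=[CH:5]/C1CC1>>CO[C@@H:6]1[CH:9]=[CH:7][CH2:1][N:8](C)[C@H:5]1C1CC1`.

The step drawn here, read from left to right, is a hetero-Diels-Alder reaction of a diene with a heterodienophile.

Reading the two sides, C6-C5 forms and C1-N8 forms, so a ring of six atoms closes, with N8 as its one nitrogen. C5-N8 drops to a single bond. C6-C9 and C7-C1 each drop to a single bond, and C9-C7 rises to a double bond. The saddle point studied here is the exo one, with cyclopropyl as the reference group.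

What is open: how high does this saddle point stand above the two separated partners? And how far does that height move as the kind of energy changes? For all that follows, here the level is ωB97M-V/def2-TZVP//B3LYP-D3(BJ)/def2-SVP in the gas phase, energies are told in electronic energy and a barrier is measured from the separated molecules, save where something else is named.

On that footing, the step has a barrier of 27.3 kcal/mol in electronic energy above the separated molecules at ωB97M-V/def2-TZVP//B3LYP-D3(BJ)/def2-SVP in the gas phase.

Zero-point energy is the vibrational energy that a molecule keeps even in its lowest vibrational state. With this term included, the step shows a barrier of 29.4 kcal/mol in electronic energy with zero-point energy above the separated molecules at ωB97M-V/def2-TZVP//B3LYP-D3(BJ)/def2-SVP in the gas phase. Written as a shift on the geometry method, the barrier, counted from the separated molecules, rises by 2.1 kcal/mol when electronic energy with zero-point energy takes the place of electronic energy at B3LYP-D3(BJ)/def2-SVP in the gas phase.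

Enthalpy is the next kind to try, and here the step has a barrier of 28.3 kcal/mol in enthalpy above the separated molecules at ωB97M-V/def2-TZVP//B3LYP-D3(BJ)/def2-SVP in the gas phase. As a shift, the barrier, counted from the separated molecules, moves by 1.0 kcal/mol when enthalpy takes the place of electronic energy at B3LYP-D3(BJ)/def2-SVP in the gas phase: the two values count as about the same.

Now free energy. The calculation places the step at a barrier of 43.3 kcal/mol in free energy (harmonic, 1 atm) above the separated molecules at ωB97M-V/def2-TZVP//B3LYP-D3(BJ)/def2-SVP in the gas phase. The matching shift: the barrier, counted from the separated molecules, rises by 16.0 kcal/mol when free energy (harmonic, 1 atm) takes the place of electronic energy at B3LYP-D3(BJ)/def2-SVP in the gas phase.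

What happens once the low modes get their own treatment? The step then carries a barrier of 43.6 kcal/mol in free energy (low modes after Grimme, 1 atm) above the separated molecules at ωB97M-V/def2-TZVP//B3LYP-D3(BJ)/def2-SVP in the gas phase. In shift form, the barrier, counted from the separated molecules, rises by 16.3 kcal/mol when free energy (low modes after Grimme, 1 atm) takes the place of electronic energy at B3LYP-D3(BJ)/def2-SVP in the gas phase.

The standard state is the remaining choice. Going back to the harmonic treatment with the new standard state, the step has a barrier of 41.4 kcal/mol in free energy (harmonic, 1 M) above the separated molecules at ωB97M-V/def2-TZVP//B3LYP-D3(BJ)/def2-SVP in the gas phase. For that pair of kinds, the barrier, counted from the separated molecules, rises by 14.1 kcal/mol when free energy (harmonic, 1 M) takes the place of electronic energy at B3LYP-D3(BJ)/def2-SVP in the gas phase.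

The same change of standard state on the Grimme treatment gives a barrier of 41.7 kcal/mol in free energy (low modes after Grimme, 1 M) above the separated molecules at ωB97M-V/def2-TZVP//B3LYP-D3(BJ)/def2-SVP in the gas phase. Its shift completes the set: the barrier, counted from the separated molecules, rises by 14.4 kcal/mol when free energy (low modes after Grimme, 1 M) takes the place of electronic energy at B3LYP-D3(BJ)/def2-SVP in the gas phase.

Where does the path end, then, once the ring is closed?

The step shows a -15.0 kcal/mol reaction energy in electronic energy between the minima at the two ends of the path at B3LYP-D3(BJ)/def2-SVP in the gas phase.

The path has a -17.8 kcal/mol reaction energy in electronic energy between the minima at the two ends of the path at ωB97M-V/def2-TZVP//B3LYP-D3(BJ)/def2-SVP in the gas phase.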